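`C[S@@:4]([CH2:2][C:1](OC(F)(F)F)=[CH2:5])=[O:3]`

The ring to watch has five atoms, S4, O3, C5, C1 and C2, and it closes at the transition state of this step: `C[S@@:4]([CH2:2][C:1](OC(F)(F)F)=[CH2:5])=[O:3]>>C[S:4][O:3][CH2:5][C:1](OC(F)(F)F)=[CH2:2]`. The reactant is an open chain with no ring anywhere in it. Its sulfur, S4, carries a methyl group, the doubly bonded oxygen O3 and the methylene carbon C2. C2 is joined to C1, and C1 is double-bonded to the terminal methylene carbon C5. C1 is the middle carbon of this three-carbon unit and carries a trifluoromethoxy group, attached through its oxygen. O3 on sulfur and C5 at the far end of the carbon unit are the two atoms still unbonded to each other in the reactant. At these two atoms C5-O3 forms, and on the opposite side of the ring C2-S4 breaks. S4-O3 drops to a single bond, C5-C1 drops to a single bond, and C1-C2 rises to a double bond. In the product O3 links S4 to C5, and C2 is now the terminal methylene carbon on the double bond to C1.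

We have computed 32 reactions of this reaction's class ourselves and counted them into a card (the numbers of one class's reactions, counted together); as drawn, each of them is a [2,3]-sigmatropic rearrangement of an allylic sulfoxide or selenoxide (the Mislow-Evans type); these reactions all start from an allyl methyl sulfoxide with a group on the middle carbon or an (E) group on the far end carbon of the allyl part, or a sulfoxide with an unsubstituted allyl group and a carbon group other than methyl on sulfur; they have 11 to 15 non-hydrogen atoms in all. The level is ωB97M-V/def2-TZVP//B3LYP-D3(BJ)/def2-SVP in the gas phase, the energies are electronic, and a barrier counts from the minimum at the reactant end of the path. The card's barriers have a median of 24.4 kcal/mol; eight of ten lie between 23.0 kcal/mol and 26.3 kcal/mol. Tried on its own members, each left out in turn, the median of the others misses the calculated barrier by 1.3 kcal/mol on the mean; 81% of these estimates lie within two kcal/mol. Left out in its turn, this reaction is given 24.3 kcal/mol. Calculated, this reaction's barrier is 26.3 kcal/mol. Against the card's middle eight tenths this barrier lies at the span's upper edge, within 0.1 kcal/mol of that end. By 2.0 kcal/mol the estimate is too low: a miss larger than the card's mean error, 1.3 kcal/mol. At the saddle point, for C5-O3 eight of ten of the card's reactions have 2.03 Å to 2.13 Å, the card estimates 2.06 Å, and the calculation gives 2.06 Å; for C2-S4 eight of ten of the card's reactions have 2.44 Å to 2.61 Å, the card estimates 2.48 Å, and the calculation gives 2.47 Å.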